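`C[NH:4][CH2:8][NH:9][N:5]=O`

Student: What does a methyl group on N4 in place of a hydrogen do to this fragmentation?

Tutor: Let us read the two structures as drawn. The methyl member is `C[NH:4][CH2:8][NH:9][N:5]=O`, and the hydrogen member is `O=[N:5][NH:9][CH2:8][NH2:4]`. Both hold a chain in which N4 is bonded to the methylene carbon C8, C8 to N9, and N9 to the nitroso nitrogen N5. The one thing that varies is the group on N4, an atom that takes part in the reaction itself. The whole step for the methyl member is `C[NH:4][CH2:8][NH:9][N:5]=O>>[NH:9]=[CH2:8].C[NH:4][N:5]=O`. Between reactant and products the nitroso group changes hands: N4-N5 forms, C8-N4 breaks and N9-N5 breaks. What remains of the chain is the imine `[CH2:8]=[NH:9]`, common to both members. The four reacting atoms N4, C8, N9 and N5 form a ring of four atoms at the saddle point.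

That leaves several questions open. How high is each barrier? How close has N4 come to N5 at each saddle point? What charge does N4 carry there? And what does each reaction cost overall?

A word on conventions: what follows is electronic energy at B3LYP-D3/TZVP in the gas phase wherever nothing else is named, with each barrier counted from the reactant as the data set optimised it on its own. The energies are the RGD1 data set's own, at B3LYP-D3/TZVP; the set assigned each saddle point to its reaction with a trained classifier and reports no path followed from any of them at a DFT level; bond orders and charges are ours, at B3LYP-D3(BJ)/def2-SVP on the data set's geometries.

Now the barriers, where the calculation gives a clear answer: going from the hydrogen member to the methyl member lowers the barrier in electronic energy at B3LYP-D3/TZVP in the gas phase (above the reactant as the data set optimised it on its own) by 3.3 kcal/mol, from 63.8 kcal/mol to 60.5 kcal/mol.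

Next, the two saddle points. The varied group stands on N4. The bond to ask about here is the new one, N4-N5, and the calculation finds that N4-N5 at the transition state of the hydrogen member, 1.92 Å, is longer than that bond at the transition state of the methyl member, 1.86 Å. For everything on charges and on how far a bond has changed, the bond orders are of Wiberg's kind, in the IAO basis and the charges are IAO charges, at B3LYP-D3(BJ)/def2-SVP on the data set's geometries. The partner of the new bond is N9-N5, the bond by which N5 is held in the reactant. In the calculation, N9-N5 is further along than N4-N5 at the transition state of the methyl member, and at the transition state of the hydrogen member, N4-N5 is less advanced than N9-N5. The lengths that the calculation gives for that breaking bond are N9-N5 at 2.15 Å at the transition state of the methyl member and N9-N5 at 2.12 Å at the transition state of the hydrogen member. On the position of the saddle point between the two sides, the transition state is central in both members.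

What of the charge on the atom that bears the varied group? According to the calculation, the charge on N4 at the transition state of the methyl member, -0.33 e, is more positive than that at the transition state of the hydrogen member, -0.53 e. For the remaining quantities in the ring, the calculation finds that the two members are about the same in the C8-N4 distance, the charge on C8, the charge on N9 and the charge on N5, all at the transition state.

Then the two sides of the reaction. The nitrosamine product is `CNN=O` in one case and `NN=O` in the other, and the calculation finds that the reaction energy in electronic energy at B3LYP-D3/TZVP in the gas phase (between the molecules of the two sides, each as the data set optimised it on its own) for the hydrogen member, 21.4 kcal/mol, is higher than that for the methyl member, 17.3 kcal/mol.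

Does the N4-N5 distance at the transition state go along with the barrier in this pair?

In this pair the lower barrier in electronic energy at B3LYP-D3/TZVP in the gas phase goes with the shorter N4-N5 distance at the transition state.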